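Student: How do I follow this ring closure from start to finish, and where along the way does the hill top out?

Tutor: Begin at the reactant end, with both molecules still intact. One partner is `C/[N+:8]([CH2-:7])=[CH:10]/[C:2](C)=[O:5]`. Read it slowly. N8 carries the positive formal charge and a methyl group. On one side of N8 stands the methylene carbon C7, which carries the negative formal charge. On the other side stands C10, drawn with a double bond to N8. C10 is also joined to the carbonyl carbon C2, whose oxygen is O5 and which bears a methyl group. The other partner is `C[C:4]#[C:9]Br`, an alkyne in which C4 bears a methyl group and C9 bears the bromine.

Now look at the product, `C[N:8]1[CH2:7][C:4](C)=[C:9](Br)[C@H:10]1[C:2](C)=[O:5]`. It holds a ring of five atoms: N8, C7, C4, C9 and C10. Two links in that ring are absent in the reactants. C10-C9 forms, and C7-C4 forms. The double bond N8-C10 drops to a single bond, and the triple bond C9-C4 drops to a double bond, which stays inside the ring. The acetyl group remains on C10, and the bromine remains on C9. In the transition state, the carbonyl group C2-O5 is s-cis to the reacting double bond N8-C10.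

That leaves us with questions which the drawings cannot answer. How long are the two new contacts at the start of the stretch in which the bonds change? Where in that stretch does the transition state lie? How high is it? Has one of the two new bonds come further than the other at that place? Does the path pause anywhere on its way?

Two conventions are needed. For everything energetic, the level is B3LYP-D3(BJ)/def2-SVP in the gas phase and the energies are given in electronic energy, unless something else is named; a barrier is counted from the complex of the two partners. For everything electronic, charges are IAO charges and bond orders are Wiberg bond orders in the IAO basis.

Now start walking. Keep your eyes on the two gaps, from C10 across to C9 and from C7 across to C4. 3% into the stretch of the path in which the bonds change, the electronic energy at B3LYP-D3(BJ)/def2-SVP in the gas phase stands at 8.7 kcal/mol above the complex of the two partners; C10-C9 is 2.81 Å long (bond order 0.06), C7-C4 is 2.76 Å long (0.06).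

Next we look for the top of the hill. In the calculation, the transition state lies at 30% of the stretch of the path in which the bonds change. The optimised saddle point corresponds to a barrier of 12.0 kcal/mol in electronic energy above the complex of the two partners at B3LYP-D3(BJ)/def2-SVP in the gas phase. A second energy evaluation on the same geometry yields a barrier of 13.5 kcal/mol in electronic energy above the complex of the two partners at ωB97M-V/def2-TZVP//B3LYP-D3(BJ)/def2-SVP in the gas phase. As to its character, judged by how far the bond changes have come, the transition state is early.

Your question about the two new bonds belongs at this same place. Computed bond orders say that C7-C4 and C10-C9 are about equally far along at the transition state. On the matter of a pause, the path has a single stage.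

Beyond the top, ask where each new bond reaches the middle of its own change. For one contact, C7-C4 is half changed at 50% of the stretch of the path in which the bonds change. For the other, C10-C9 is half changed at 57% of that stretch.

Finally, go on toward the product end and look at the same two distances once again, along with the energy. 74% into the stretch of the path in which the bonds change, the electronic energy at B3LYP-D3(BJ)/def2-SVP in the gas phase stands at 17.3 kcal/mol below the complex of the two partners; C10-C9 is 1.98 Å long (bond order 0.69), C7-C4 is 1.81 Å long (0.80).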